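Question: which bonds change in the step `C#[C:7][CH2:1][C:8](=O)[OH:4]>>O=[C:8]=[CH2:1].C#[C:7][OH:4]`, and what margin goes with its barrier on a further step of the same class?

As drawn, the reactant has a methylene carbon, C1, between two groups: on one side C8, the carbon of the carboxylic acid group, which bears a carbonyl oxygen and the hydroxyl oxygen O4; on the other side C7, the inner carbon of a terminal alkyne. A carbon-oxygen bond forms, a carbon-carbon bond breaks, a carbon-oxygen bond breaks and a carbon-carbon single bond becomes a double bond: this step and the other members of its class, steps that start from one molecule, taken from two public data sets and computed anew, share this pattern of bonds. Of a structure only the changing bonds, and which of them have an atom in common, decide on membership; 10 non-hydrogen atoms is the largest member's size.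

The reactant is one molecule, and it gives two products. O4 is the atom that changes partner: C8-O4 breaks and O4-C7 forms. In the same step C1-C7 breaks and C1-C8 rises to a double bond. At the saddle point the reacting atoms C1, C7, O4 and C8 form a ring of four atoms. The product holding C1 and C8 is ketene, in which C8 now bears two neighbours, C1 and the carbonyl oxygen. The product holding C7 and O4 is ethynol, in which C7 now bears the hydroxyl group beside its triple bond.

Both barriers count from the minimum at the reactant end of the path, at B3LYP-D3(BJ)/def2-SVP in the gas phase, with geometries and harmonic frequencies of that level; in this class one molecule passes through the saddle point. Vibrations keep half a quantum each even at absolute zero: the zero-point energy; its change on the way to the saddle point goes into the barrier. For this step the calculation gives 89.9 kcal/mol in electronic energy and 86.4 kcal/mol with zero-point energy: its correction is -3.5 kcal/mol. -3.1 kcal/mol is the median correction over 325 of the class's steps, and -4.3 kcal/mol to -2.0 kcal/mol holds four in five of them; the step told here lies inside that range. The rule to carry over: electronic barrier less 3.1 kcal/mol gives the barrier with zero-point energy, within 1.2 kcal/mol for at least four in five counted steps. Here: 86.8 kcal/mol with the median correction, 86.4 kcal/mol by the calculation: 0.4 kcal/mol apart, inside the margin.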